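The ethyl member: `CC[C@@H:6]1[CH2:2][C:7](c2ccccc2)=[N:4]1>>CC/[CH:6]=[N:4]/[C:7](c1ccccc1)=[CH2:2]`. The trifluoromethoxy member: `FC(F)(F)O[C@H:6]1[CH2:2][C:7](c2ccccc2)=[N:4]1>>FC(F)(F)O/[CH:6]=[N:4]/[C:7](c1ccccc1)=[CH2:2]`. Each of the two reactions drawn here, read from left to right, is a four-electron ring opening of a 1-azetine.

What stays the same in both reactions is the ring, its phenyl group and the set of bonds that change. Each reactant is a four-membered ring of three carbons and one nitrogen. Around the ring, the methylene carbon C2 is bonded to C6, C6 is singly bonded to N4, N4 is doubly bonded to C7, and C7 is bonded back to C2. The phenyl group stands on C7. The bond that breaks is C2-C6, and the drawing shows no new bond between atoms that were apart. In the same step, C2-C7 rises to a double bond, N4-C6 rises to a double bond, and C7-N4 drops to a single bond.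

The one group that is changed stands on C6, beside one hydrogen. In the ethyl member it is an ethyl group, attached through carbon. In the trifluoromethoxy member it is a trifluoromethoxy group, attached through oxygen. C6 is an end of the breaking bond, and the group therefore sits directly on a reacting atom. Each product is an open chain with the atom sequence C2, C7, N4, C6: a terminal methylene at C2, the phenyl group on C7, and the varied group on C6.

Gaps of 1.0 kcal/mol or less are left uncalled; one set of geometries, from B3LYP-D3(BJ)/def2-SVP, serves both levels; the numbers compared are electronic energies in the gas phase; the zero of both barriers is the reactant at its lowest located minimum. At B3LYP-D3(BJ)/def2-SVP the barrier is 33.0 kcal/mol for the ethyl member and 27.1 kcal/mol for the trifluoromethoxy member; the gap is 5.9 kcal/mol, and the lower barrier is the trifluoromethoxy member's. At B3LYP-D3(BJ)/def2-TZVP the calculation gives 31.3 kcal/mol for the ethyl member and 27.0 kcal/mol for the trifluoromethoxy member: the two lie 4.3 kcal/mol apart, and the trifluoromethoxy member has the lower barrier. The barriers move by -1.7 kcal/mol for the ethyl member and by -0.1 kcal/mol for the trifluoromethoxy member between B3LYP-D3(BJ)/def2-SVP and B3LYP-D3(BJ)/def2-TZVP; the gap between the two, counted as the trifluoromethoxy member's barrier less the ethyl member's, changes from -5.9 kcal/mol to -4.3 kcal/mol, by 1.6 kcal/mol. Taking the counted pairs of the class together, 399 pairs of 336 reactions, a barrier's move has a median size of 1.3 kcal/mol, a gap's move one of 0.3 kcal/mol, and eight of ten gaps move by no more than 1.0 kcal/mol; counted over the 266 pairs whose gap is called at B3LYP-D3(BJ)/def2-SVP: the same order at B3LYP-D3(BJ)/def2-TZVP in 243, the other order in none, too close to call in 23; this pair is one of those counted. With a further pair of the class in view, take the gap at B3LYP-D3(BJ)/def2-SVP as the estimate of the gap at B3LYP-D3(BJ)/def2-TZVP, usually to within 1.0 kcal/mol; the barriers themselves move at least twice as far: 1.3 kcal/mol in the median against 0.3 kcal/mol; none of these numbers says how accurate either level is. This pair's gap moves by 1.6 kcal/mol, beyond the 1.0 kcal/mol that eight of ten keep; the trifluoromethoxy member has the lower barrier at B3LYP-D3(BJ)/def2-SVP and at B3LYP-D3(BJ)/def2-TZVP alike: the order holds.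

How often such an estimate holds was counted on some computed cases of the class; for further cases it may hold less often.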